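Bonds to make and break in `CC(C)[C:9](=[N:4]\C)/[CH:7]=[C:6](/C)[O:1][C:8](C)=O>>CC(C)/[C:9]([N:4](C)[C:8](C)=O)=[CH:7]/[C:6](C)=[O:1]`: N4-C8 forms, O1-C8 breaks.

The step drawn here, read from left to right, is a 1,5-shift of an acyl group from oxygen to nitrogen.

The left-hand molecule is an open chain holding an enol acetate and an imine. C6 carries a methyl group and the acetoxy oxygen O1, and it is double-bonded to C7, which bears one hydrogen. C7 is joined to C9, and C9 carries an isopropyl group and a double bond to N4. N4 has a methyl group as its other substituent. C8 is the acetyl carbon on O1, with its own methyl group and its carbonyl oxygen.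

The right-hand molecule is a methyl ketone joined to an enamide. O1 is the ketone oxygen on C6. N4 is an amide nitrogen, bonded to C8, to its methyl group and to C9. Along the chain the drawing changes as well: C6-O1 rises to a double bond, C7-C6 drops to a single bond, C9-C7 rises to a double bond, and N4-C9 drops to a single bond.

One set of geometries, optimised at B3LYP-D3(BJ)/def2-SVP, serves both levels; each reaction energy is taken between the reactant and the product, each at its lowest located minimum; electronic energies in the gas phase are used throughout.

For this step the calculation gives a reaction energy of -12.0 kcal/mol at B3LYP-D3(BJ)/def2-SVP and of -11.3 kcal/mol at ωB97M-V/def2-TZVP: the reaction energy shifts by +0.7 kcal/mol.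

In this class, with 156 steps counted, the shift has its median at +2.6 kcal/mol; +0.7 kcal/mol to +3.4 kcal/mol holds eight of ten; this step, one of those counted, lies at the lower end of that span.

On a further step of the class, add 2.6 kcal/mol to the value at B3LYP-D3(BJ)/def2-SVP, and the result estimates its reaction energy at ωB97M-V/def2-TZVP; the margin is 1.9 kcal/mol, that span's farthest reach from its median; that margin is on the change of level alone.

This step by the rule: -12.0 kcal/mol plus 2.6 kcal/mol comes to -9.4 kcal/mol; the value computed at ωB97M-V/def2-TZVP is -11.3 kcal/mol, a gap of 1.9 kcal/mol, inside the margin.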